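Let us take this one slowly, and begin with what you can read straight off the drawing. Here is the step: `CN(C)C(=O)[c:1]1[cH:3][cH:6][c:7]([O:9][CH2:11][CH:12]=[CH2:4])[cH:5][cH:13]1>>CN(C)C(=O)[C:1]1=[CH:3][C@H:6]([CH2:4][CH:12]=[CH2:11])[C:7](=[O:9])[CH:5]=[CH:13]1`. On the left you have a six-membered carbon ring carrying two groups. C1 bears the dimethylamide group, and C7 bears an oxygen, O9. From O9 an allyl chain runs on: O9 is joined to the methylene carbon C11, then comes C12, and C12 carries a double bond to the terminal carbon C4. What sits next to C7? Two ring carbons, C6 and C5, each with one hydrogen. Now read the right-hand side. The allyl chain is bonded to C6 through C4, C6 has become a saturated ring carbon with one hydrogen, and O9 is a carbonyl oxygen on C7. The double bond of the chain lies between C11 and C12, so C11 is now the terminal carbon.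

The step drawn here, read from left to right, is a Claisen-type [3,3]-sigmatropic rearrangement of an allyl vinyl or allyl aryl ether, sulfide or amine.

Count what the drawing demands. One bond forms, C6-C4, and one breaks, O9-C11. C7-O9 rises to a double bond, C11-C12 rises to a double bond, and C12-C4 drops to a single bond. In the ring, C6-C7 and C6-C3 drop to a single bond, while C3-C1 and C13-C5 rise to a double bond.

Now you need the setting for the numbers. The setting, unless another is named: electronic energy, B3LYP-D3(BJ)/def2-SVP, the gas phase, with a barrier measured from the minimum at the reactant end of the path. Bond orders are Wiberg bond orders in the IAO basis.

Keep your eye on two bonds, O9-C11 and C6-C4. The point at 25% of the stretch of the path in which the bonds change has an electronic energy at B3LYP-D3(BJ)/def2-SVP in the gas phase of 25.8 kcal/mol above the minimum at the reactant end of the path, with 2.48 Å for C6-C4 (bond order 0.11), 1.79 Å for O9-C11 (0.65).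

Where does the transition state lie? The transition state comes at 54% of the stretch of the path in which the bonds change. How high does it stand? In the calculation the saddle point has a barrier of 34.0 kcal/mol at B3LYP-D3(BJ)/def2-SVP in the gas phase, in electronic energy, above the minimum at the reactant end of the path. Right beside it stands a barrier of 39.8 kcal/mol at ωB97M-V/def2-TZVP//B3LYP-D3(BJ)/def2-SVP in the gas phase, in electronic energy, above the minimum at the reactant end of the path. The six atoms of the ring in which the bonds form and break lie there roughly as in the chair form of cyclohexane.

Do the two bonds change together, or one after the other? Along the path O9-C11 changes before C6-C4. At what place on the stretch does each bond reach the midpoint of its change? O9-C11 is half changed at 38% of the stretch of the path in which the bonds change, and C6-C4 is half changed at 62% of that stretch.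

Now look once more at C6-C4 and O9-C11. The point at 96% of the stretch of the path in which the bonds change has an electronic energy at B3LYP-D3(BJ)/def2-SVP in the gas phase of 20.1 kcal/mol above the minimum at the reactant end of the path, with 1.67 Å for C6-C4 (bond order 0.85), 2.50 Å for O9-C11 (0.04). The point at 96% of that stretch is not the path's end: its energy stands 7.8 kcal/mol above the minimum at the product end of the path. The calculation gives a reaction energy of 12.3 kcal/mol at B3LYP-D3(BJ)/def2-SVP in the gas phase, in electronic energy, between the minima at the two ends of the path.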